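Which bonds have to be made and broken in this step, `c1ccc([C:7]#[N+:2][S-:3])cc1.C[Si](C)(C)[C:4]#[CH:6]>>C[Si](C)(C)[c:4]1[s:3][n:2][c:7](-c2ccccc2)[cH:6]1`?

Two bonds have to be made, C7-C6 and S3-C4, and each of them joins an atom of one molecule to an atom of the other. As drawn, from left to right, this step is a 1,3-dipolar cycloaddition of a nitrile sulfide to an alkyne.

Let us go through the two sides patiently. On the left stands the nitrile sulfide, `[S-:3][N+:2]#[C:7]c1ccccc1`, whose reacting atoms form a chain of C7, N2 and S3. C7-N2 is drawn as a triple bond. N2 carries a formal plus charge, and S3, at the end of the chain, carries a formal minus charge. Beside it stands the alkyne, `[CH:6]#[C:4][Si](C)(C)C`, in which C6-C4 is drawn as a triple bond.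

On the right stands one molecule, `C[Si](C)(C)[c:4]1[cH:6][c:7](-c2ccccc2)[n:2][s:3]1`, an isothiazole with a five-membered ring of S3, N2, C7, C6 and C4. It carries no formal charges.

Now for the other half of your question. No pair of atoms that is bonded on the left comes apart on the right, so the drawing shows no bond broken outright. What changes instead is the two triple bonds. With the ring written in alternating bonds, C7-N2 drops to a double bond, and C6-C4 drops to a double bond.

Next, look at what the reacting atoms carry. C7 bears the phenyl ring and meets C6, which bears a hydrogen. C4 bears the trimethylsilyl group and meets S3.

Energies, geometries and harmonic frequencies alike come from B3LYP-D3(BJ)/def2-SVP, gas phase; in this class two molecules become one; for both reaction energies the reactant side's energy is taken off the product side's: a difference between the separate, relaxed molecules of the two sides; each species counts as an ideal gas at 1 atm, 298.15 K. This step's reaction energy: -77.3 kcal/mol in electronic energy, -61.5 kcal/mol in free energy; the correction is +15.8 kcal/mol. By itself the entropy term is +12.9 kcal/mol: of two molecules' translation and rotation only one molecule's is left in the product; the remaining +2.9 kcal/mol of the correction comes from zero-point energy and thermal enthalpy. Over all 22,021 computed steps in which two molecules become one, whatever their class, none larger than 28 non-hydrogen atoms, the median of the corrections is +18.1 kcal/mol and four in five fall between +16.1 kcal/mol and +19.7 kcal/mol; where no class is known, add 18.1 kcal/mol to the electronic reaction energy and keep a margin of 2.0 kcal/mol. The margin is too narrow for some kinds of joining, though, whose correction is only about 15 kcal/mol. Among 396 counted steps of this class the median correction is +17.4 kcal/mol; +15.9 kcal/mol to +19.4 kcal/mol holds four in five; the step told here stands under that range. To estimate the reaction energy in free energy of a further step of this class, add 17.4 kcal/mol to its electronic reaction energy and allow 2.0 kcal/mol (how far that range reaches from its median); what the margin covers is the correction's spread, not the error of a reaction energy. For this step the count of molecules alone leads to -59.2 kcal/mol, the calculation to -61.5 kcal/mol: a gap of 2.3 kcal/mol, outside the count's margin of 2.0 kcal/mol. By the class's median, -77.3 kcal/mol plus 17.4 kcal/mol, the estimate for this step is -59.9 kcal/mol: a gap of 1.6 kcal/mol to the computed -61.5 kcal/mol, inside the class's margin of 2.0 kcal/mol; here the class's rule comes nearer; a step beyond the end of the class's range that lies nearer the median can still lie inside the class's margin, which is that range's longer side.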